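Two bonds have to be made in `C[N-:4][N+:7]#[C:6]C(F)(F)F.C[CH:2]=[CH2:8]>>C[N:4]1[N:7]=[C:6](C(F)(F)F)[C@@H:2](C)[CH2:8]1`: C6-C2 and N4-C8. None has to be broken outright.

The step drawn here, read from left to right, is a 1,3-dipolar cycloaddition of a nitrile imine to an alkene.

What are the two molecules? The nitrile imine, `C[N-:4][N+:7]#[C:6]C(F)(F)F`, is an open chain with a methyl group on N4 and a trifluoromethyl group on C6. N4 carries the formal negative charge and N7 the formal positive charge. As drawn, a single bond joins N4 to N7 and a triple bond joins N7 to C6. The alkene, `[CH2:8]=[CH:2]C`, is propene: C2 bears a methyl group and one hydrogen, C8 is the methylene end with two hydrogens, and a double bond joins the two carbons.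

Which ends meet? C6, the carbon with the trifluoromethyl group, bonds to C2, the alkene carbon with the methyl group. N4, the nitrogen with the methyl group, bonds to C8, the methylene end. The opposite pairing, C6 to C8 and N4 to C2, is not the one drawn here.

What becomes of the multiple bonds? C2-C8 drops to a single bond. C6-N7, drawn triple in the reactant, is a double bond in the product.

What do the reacting atoms form at the saddle point? N4, N7, C6, C2 and C8 form a ring of five atoms there.

What is new in the product? `C[C@H:2]1[CH2:8][N:4](C)[N:7]=[C:6]1C(F)(F)F` is a five-membered ring with no formal charges, closed by the two new bonds. N4 keeps its methyl group and now bears C8. C2 now bears C6 and is a stereocentre, drawn in one configuration.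

On geometries from B3LYP-D3(BJ)/def2-SVP throughout: electronic energies in the gas phase, with barriers from the separated molecules. This step's barrier is 2.7 kcal/mol at B3LYP-D3(BJ)/def2-SVP and 7.8 kcal/mol at ωB97M-V/def2-TZVP: it moves by +5.1 kcal/mol. Eight of ten of the 173 steps of its class computed alike show a move between +3.0 kcal/mol and +5.3 kcal/mol, with a median of +3.7 kcal/mol: this step lies inside that span. What to allow for on a next step of this class computed alike: 1.6 kcal/mol around the barrier at B3LYP-D3(BJ)/def2-SVP with the class's median added, as in eight of ten or more of these steps. For this step too the sum came within the allowance: 6.4 kcal/mol, 1.4 kcal/mol from its barrier at ωB97M-V/def2-TZVP.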